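`C[C:2](=O)[O:8]/[C:4](C)=[CH:6]\[C:7](c1cc(F)cc(F)c1)=[O:9]`

On C4 sit a methyl group and the oxygen O8, and O8 is bonded to C2, the carbonyl carbon of an acetyl group. C4 is doubly bonded to C6, which carries one hydrogen and links C4 to C7. C7 is a ketone carbon: its oxygen is O9, and its other substituent is a phenyl ring with two fluorine atoms, each meta to the ring carbon attached to C7. The double bond is drawn with O8 and C7 on the same side. The whole reactant is `C[C:2](=O)[O:8]/[C:4](C)=[CH:6]\[C:7](c1cc(F)cc(F)c1)=[O:9]`, an enol acetate at the methyl end of the chain and an aryl ketone at the other end. C2 carries its own methyl group and its own carbonyl oxygen, and neither of those is among the bonds that change.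

The reaction moves the acetyl group from one oxygen to the other. O9-C2 forms and O8-C2 breaks in the same step. Along the chain the bonding shifts with them: C7-C6 rises to a double bond, C4-O8 rises to a double bond, O9-C7 drops to a single bond, and C6-C4 drops to a single bond.

The product is `C[C:2](=O)[O:9]/[C:7](c1cc(F)cc(F)c1)=[CH:6]\[C:4](C)=[O:8]`. C7 now carries the difluorophenyl ring and O9, and O9 carries the acetyl group, so the enol acetate stands at the aryl end. C4 has become the carbonyl carbon of a methyl ketone, with O8 as its oxygen and its methyl group still in place. C6 keeps its hydrogen and still sits between C4 and C7. The new double bond is drawn with O9 and C4 on the same side.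

A card of this reaction's class is counted over 35 reactions that we have computed ourselves, each with a path that joins its two ends; each is, as drawn, a 1,5-shift of an acyl group between the two oxygens of an enol ester of a 1,3-dicarbonyl compound; all of them start from an enol formate, acetate or other ester formed at the acetyl group of a 1,3-diketone, or an enol acetate formed at the formyl group of a 3-oxoaldehyde, and have 14 to 23 non-hydrogen atoms in all; this reaction, of which the same holds, is not among them. The level is ωB97M-V/def2-TZVP//B3LYP-D3(BJ)/def2-SVP in the gas phase, the energies are electronic, and a barrier counts from the minimum at the reactant end of the path. Eight of ten barriers of the card lie between 12.4 kcal/mol and 16.6 kcal/mol; the median, 14.5 kcal/mol, is the estimate for this reaction. With each member left out in turn, the median of the others misses its barrier by 1.1 kcal/mol on the mean and comes within two kcal/mol for 77% of them. For this reaction the calculation gives a barrier of 13.9 kcal/mol. This barrier lies inside the span in which eight of ten of the card's barriers lie. The estimate is 0.6 kcal/mol too high; this miss is about as large as the card's mean error, 1.1 kcal/mol. At the saddle point, O9-C2 measures 1.67 Å to 1.78 Å in eight of ten of the card's reactions; the estimate, their median, is 1.75 Å, the calculated length 1.75 Å, 0.00 Å apart; O8-C2 measures 1.68 Å to 1.80 Å in eight of ten of the card's reactions; the estimate, their median, is 1.76 Å, the calculated length 1.75 Å, 0.01 Å apart. By how far its bonds have changed, this is a central transition state.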